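A: In `CCOC(=O)/[CH:7]=[CH:2]\[CH2:4][N:5]=[N+:8]=[N-:6]>>CCOC(=O)[C@@H:7]([CH:2]=[CH2:4])[N:6]=[N+:8]=[N-:5]` the ethyl ester group sits on C7, which is double-bonded to C2. C7 and C2 each carry one hydrogen. C2 is bonded to C4, a methylene carbon, and C4 holds the azide through N5, with N8 at the centre of the azide and N6 at its far end. On the right the ester group is still on C7, and C7 now holds the azide through N6, with N5 at the far end. C2 and C4 make up a vinyl group there.

B: So which bonds must change?

A: N6-C7 forms and N5-C4 breaks. C2-C7 drops to a single bond and C4-C2 rises to a double bond. The same three nitrogens stay in one chain, with N8 at its centre and the two ends exchanged. On the right C7 is a stereocentre, bearing hydrogen, the ester group, the vinyl group and the azide.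

A: As drawn, from left to right, this step is a [3,3]-sigmatropic shift of an allylic azide (Winstein rearrangement).

B: On what footing do the numbers stand?

A: Unless something else is named, an energy here is an electronic energy at B3LYP-D3(BJ)/def2-SVP in the gas phase, and a barrier is counted from the minimum at the reactant end of the path. Also, by bond order is meant the Wiberg bond order in the IAO basis, by charge the IAO charge. The path runs in one stage.

B: Then read N6-C7 and N5-C4 along that path.

A: At 1% of the stretch of the path in which the bonds change the electronic energy at B3LYP-D3(BJ)/def2-SVP in the gas phase is 9.1 kcal/mol above the minimum at the reactant end of the path, with N6-C7 at 2.63 Å (bond order 0.04), N5-C4 at 1.54 Å (0.88).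

B: Where does the transition state lie?

A: The transition state comes at 48% of the stretch of the path in which the bonds change. N6-C7 and N5-C4 are again the bonds to read there. At 48% of the stretch of the path in which the bonds change the electronic energy at B3LYP-D3(BJ)/def2-SVP in the gas phase is 26.7 kcal/mol above the minimum at the reactant end of the path, with N6-C7 at 2.07 Å (bond order 0.37), N5-C4 at 2.15 Å (0.33).

B: How high is the barrier?

A: The calculation gives a 26.7 kcal/mol barrier in electronic energy above the minimum at the reactant end of the path at B3LYP-D3(BJ)/def2-SVP in the gas phase. Beside it stands a 28.5 kcal/mol barrier in electronic energy above the minimum at the reactant end of the path at ωB97M-V/def2-TZVP//B3LYP-D3(BJ)/def2-SVP in the gas phase.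

B: How much of the change in bond order in N6-C7 and N5-C4 has happened at the transition state?

A: The two forming and breaking bonds have made 53% of their change in bond order at the transition state, on average: by that measure (under 40% early, over 60% late) it is central; where it lies on the way, in per cent of the stretch, is another measure.

B: Now the far side of the stretch: read N6-C7 and N5-C4 again.

A: At 99% of the stretch of the path in which the bonds change the electronic energy at B3LYP-D3(BJ)/def2-SVP in the gas phase is 11.5 kcal/mol above the minimum at the reactant end of the path, with N6-C7 at 1.53 Å (bond order 0.87), N5-C4 at 2.80 Å (0.03). The point at 99% of that stretch is not the path's end: its energy stands 6.6 kcal/mol above the minimum at the product end of the path. The step has a reaction energy of 4.9 kcal/mol in electronic energy between the minima at the two ends of the path at B3LYP-D3(BJ)/def2-SVP in the gas phase.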